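At the reactant end of the path stand two molecules, `CCC(=O)c1cccc([C:2]#[N+:7][S-:6])c1` and `[CH:5]#[C:1]Br`. The sulfur-bearing molecule has a benzene ring with two groups in a meta relation. One is a propanoyl group, a ketone. The other begins at C2, which is joined by a triple bond to N7, and N7 is bonded in turn to S6. N7 bears a formal positive charge and S6 a formal negative one. The bromine-bearing molecule is a short alkyne: C1 carries the bromine, C5 carries a hydrogen, and a triple bond joins the two carbons. The whole change, with labels on the reacting atoms, is `CCC(=O)c1cccc([C:2]#[N+:7][S-:6])c1.Br[C:1]#[CH:5]>>CCC(=O)c1cccc(-[c:2]2[n:7][s:6][c:1](Br)[cH:5]2)c1`.

The step drawn here, read from left to right, is a 1,3-dipolar cycloaddition of a nitrile sulfide to an alkyne.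

The product holds a five-membered ring of three carbons, one nitrogen and one sulfur. Going round that ring, the atoms are C2, N7, S6, C1 and C5. Bromine stays on C1, hydrogen stays on C5, and the benzene ring stays on C2. Two bonds form: C2-C5 and S6-C1. C2-N7 and C5-C1 are drawn as triple bonds on the left and as bonds of the ring on the right. The propanoyl group and the benzene ring are drawn alike on both sides.

For the numbers to come, unless something else is named, an energy here is an electronic energy at B3LYP-D3(BJ)/def2-SVP in the gas phase, and a barrier is counted from the complex of the two partners. In the same way, by bond order is meant the Wiberg bond order in the IAO basis.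

Where does the transition state lie? The transition state lies at 21% of the stretch of the path in which the bonds change, and judged by how far the bond changes have come, the transition state is early.

How far apart are C2 and C5, and S6 and C1, at that transition state? In the calculation, at 21% of the stretch of the path in which the bonds change the electronic energy at B3LYP-D3(BJ)/def2-SVP in the gas phase is 15.3 kcal/mol above the complex of the two partners, with C2-C5 at 2.33 Å (bond order 0.22), S6-C1 at 2.78 Å (0.20).

How high is the barrier to reach it? The climb comes out as a barrier in electronic energy above the complex of the two partners at B3LYP-D3(BJ)/def2-SVP in the gas phase that comes to 15.3 kcal/mol. Beside it stands a barrier in electronic energy above the complex of the two partners at ωB97M-V/def2-TZVP//B3LYP-D3(BJ)/def2-SVP in the gas phase that comes to 17.1 kcal/mol.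

The path has a single stage. Now look again at the two pairs of atoms, C2 with C5 and S6 with C1. At 49% of the stretch of the path in which the bonds change the electronic energy at B3LYP-D3(BJ)/def2-SVP in the gas phase is 0.3 kcal/mol below the complex of the two partners, with C2-C5 at 1.93 Å (bond order 0.70), S6-C1 at 2.51 Å (0.58).

At 49% of that stretch the path is not yet at its end: the energy there lies 77.7 kcal/mol above the minimum at the product end of the path. The whole step has a reaction energy in electronic energy between the minima at the two ends of the path at B3LYP-D3(BJ)/def2-SVP in the gas phase that comes to -78.0 kcal/mol. This step's reaction energy is better taken from ωB97M-V/def2-TZVP, which on the same geometries gives -86.4 kcal/mol.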